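In `N#C[C:6]([O:1][CH2:4][CH:5]=[CH2:9])=[S:3]>>N#C[C:6](=[O:1])[S:3][CH2:9][CH:5]=[CH2:4]`, S3-C9 forms. In the same step, O1-C4 breaks. The step drawn here, read from left to right, is a [3,3] rearrangement of an O-allylic thiono compound to the S-allylic thiolo compound, drawn as one step. The reactant, `[CH2:9]=[CH:5][CH2:4][O:1][C:6](=[S:3])C#N`, is one molecule: C6 is a thiocarbonyl carbon, doubly bonded to S3, and the allyl chain is attached to O1 through C4. The product, `[CH2:4]=[CH:5][CH2:9][S:3][C:6](=[O:1])C#N`, is again one molecule, an isomer of the reactant: C6 is a carbonyl carbon, doubly bonded to O1, and the allyl chain is attached to S3 through C9. On the product side the chain is joined to the heteroatom by its opposite end. C6-O1 rises to a double bond and S3-C6 drops to a single bond. In the chain, C4-C5 rises to a double bond and C5-C9 drops to a single bond. C4 and C9 are both unsubstituted methylene ends, and C5 carries one hydrogen. The cyano group stands on C6, the one substituent at the reacting atoms. In this class one molecule becomes another; everything here is at B3LYP-D3(BJ)/def2-SVP in the gas phase, the geometries and harmonic frequencies too; for both reaction energies the reactant side's energy is taken off the product side's: a difference between the reactant and the product, each at its lowest located minimum; 298.15 K, every species an ideal gas at 1 atm. This step's reaction energy is -9.9 kcal/mol in electronic energy and -10.7 kcal/mol in free energy: a correction of -0.8 kcal/mol. By itself the entropy term is -0.1 kcal/mol: no molecule is gained or lost, so little free motion is traded for vibration or back; the remaining -0.7 kcal/mol of the correction comes from zero-point energy and thermal enthalpy. For the 14,077 computed steps of whatever class in which one molecule becomes another, the largest with 26 non-hydrogen atoms, the correction has a median of 0.0 kcal/mol, and four in five lie between -1.7 kcal/mol and +2.8 kcal/mol; where no class is known, nothing is added to the electronic reaction energy; keep a margin of 2.8 kcal/mol. In this class by itself 344 steps are counted: a median correction of -1.0 kcal/mol, with four in five from -1.8 kcal/mol to -0.2 kcal/mol; this step's own correction lies inside that range. Knowing the class sharpens the estimate: take 1.0 kcal/mol off the electronic reaction energy of a further step to reach the one in free energy, margin 0.8 kcal/mol, as far as that range reaches from the median; both margins are on the correction between the two kinds of energy, neither on the level's own error. This step by the coarser rule: -9.9 kcal/mol unchanged, against -10.7 kcal/mol from the calculation, a gap of 0.8 kcal/mol, inside that rule's margin of 2.8 kcal/mol. With the class's median instead, -9.9 kcal/mol less 1.0 kcal/mol makes -10.9 kcal/mol, 0.2 kcal/mol away from the computed -10.7 kcal/mol, inside the class's margin of 0.8 kcal/mol; the nearer estimate is the class's.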